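A: The forecaster had the structures, the bonds that change, the level and the medium. It had no number from the calculation.

B: Then start with the drawing.

A: The reaction as drawn is `COC(=O)[C:7]1=[C:10]([Si](C)(C)C)[O:5][C:3](=[O:9])[C:6]1=[O:2]>>COC(=O)[C:7]([C:10]([Si](C)(C)C)=[O:5])=[C:6]=[O:2].[C-:3]#[O+:9]`

B: What kind of step is that?

A: The step drawn here, read from left to right, is a loss of carbon monoxide from a furan-2,3-dione to an alpha-oxoketene.

B: Walk me round the ring.

A: The ring has five atoms: C3, C6, C7, C10 and O5. C3 and C6 are neighbours, and each carries a carbonyl oxygen, O9 on C3 and O2 on C6. O5 joins C3 to C10. The ring holds one carbon-carbon double bond, between C7 and C10. The ester group stands on C7 and the trimethylsilyl group on C10.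

B: And what has to change?

A: O5-C3 and C3-C6 break, so C3 leaves with O9 as carbon monoxide. In the remaining chain, O5-C10 rises to a double bond, C7-C10 drops to a single bond and C6-C7 rises to a double bond, while in the departing fragment C3-O9 rises to a triple bond. The ester group stays on C7, and C10 keeps the trimethylsilyl group.

B: What did the forecaster make of those two breaking bonds?

A: The forecaster reasoned that the two ring carbonyl groups would repel each other through their dipoles. It concluded that the bond C3-C6 between their carbons would be the weaker of the two. It expected that bond to be stretched a good deal at the transition state.

B: And O5-C3?

A: The forecaster assumed that O5 would keep some bonding to the leaving carbon until late. It expected O5-C3 to be only moderately elongated.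

B: Did the substituents come into it?

A: The forecaster expected the ester group on C7 to ease the transition state by conjugating with the growing ketene. It thought the trimethylsilyl group on C10 would help the carbonyl forming there. The forecaster inferred its barrier from the moderate heating it assumed the step would need.

B: What look of the saddle point came out of that?

A: The forecaster pictured both bonds partly broken with neither complete, so it judged the transition state to be central.

B: Now the calculation. How do the energies come out?

A: Unless something else is named, an energy here is an electronic energy at ωB97M-V/def2-TZVP on geometries from B3LYP-D3(BJ)/def2-SVP in the gas phase, and a barrier is counted from the minimum at the reactant end of the path. Across the whole step the calculation gives a reaction energy of 13.5 kcal/mol in electronic energy between the minima at the two ends of the path at ωB97M-V/def2-TZVP//B3LYP-D3(BJ)/def2-SVP in the gas phase.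

B: And the climb?

A: The path runs over a 29.5 kcal/mol barrier in electronic energy above the minimum at the reactant end of the path at ωB97M-V/def2-TZVP//B3LYP-D3(BJ)/def2-SVP in the gas phase. The blind forecast of 30.0 kcal/mol for the barrier in electronic energy above the minimum at the reactant end of the path at ωB97M-V/def2-TZVP//B3LYP-D3(BJ)/def2-SVP in the gas phase lies 0.5 kcal/mol over the calculated value and counts as a hit.

B: Take the geometry next, beginning with the bond to the ring oxygen.

A: The ring starts from an O5-C3 distance of 1.39 Å at the reactant end of the path and reaches an O5-C3 distance of 2.09 Å at the transition state. The forecast of 1.72 Å for O5-C3 is 0.37 Å shorter than the calculated value.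

B: The bond between the carbonyl carbons?

A: Here the ring starts from a C3-C6 distance of 1.56 Å at the reactant end of the path and reaches a C3-C6 distance of 2.19 Å at the transition state. The forecast of 2.05 Å for C3-C6 is 0.14 Å shorter than the calculated value and counts as a hit.

B: What motion carries the molecule over the saddle point?

A: The optimised structure has a single imaginary frequency of 190i cm-1. Of the stretching of the two breaking bonds in the imaginary mode, C3-C6 makes up 65%.

B: How far have the bonds come by then?

A: By bond order is meant the Wiberg bond order in the IAO basis, by charge the IAO charge, at B3LYP-D3(BJ)/def2-SVP. The two breaking bonds show a bond order of 0.23 for O5-C3 at the transition state and a bond order of 0.29 for C3-C6. The chain around them has a bond order of 1.68 for O5-C10, a bond order of 1.38 for C6-C7 and a bond order of 1.13 for C7-C10. The departing fragment has a bond order of 2.40 for C3-O9.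

B: And the charges on the carbons involved?

A: The path takes C3 with a charge of 0.47 e at the reactant end of the path to C3 with a charge of 0.23 e at the transition state. On the neighbouring ring atom it takes C6 with a charge of 0.30 e at the reactant end of the path to C6 with a charge of 0.46 e at the transition state.

B: So where does the saddle point stand on the path?

A: O5-C3 stands at 77% of its change in bond order, and C3-C6 stands at 67% of its change in bond order. The two bonds show a synchronicity of 0.93 at the transition state. On average the two breaking bonds stand at 72% of their change in bond order at the transition state. The blind forecast that the transition state would be central does not hold: the saddle point is late.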